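`[CH:8]#[N+:1][NH-:5].FC(F)(F)[N:6]=[CH2:9]`

The ring of atoms in which the bonds change has five members at the saddle point, C8, N1 and N5 from one partner and N6 and C9 from the other, and the reaction as drawn is `[CH:8]#[N+:1][NH-:5].FC(F)(F)[N:6]=[CH2:9]>>FC(F)(F)[N:6]1[CH:8]=[N:1][NH:5][CH2:9]1`. The step drawn here, read from left to right, is a 1,3-dipolar cycloaddition of a nitrile imine to an imine.

Start with the nitrile imine, `[CH:8]#[N+:1][NH-:5]`. It is a chain of three heavy atoms. C8 is the carbon end and carries one hydrogen and no other group. N1 is the middle atom: it has the formal plus charge and no substituent, with a triple bond to C8 and a single bond to N5. N5 is the nitrogen end, with the formal minus charge and one hydrogen. Note for later: the plain hydrogen at both ends of this chain is part of what defines this step.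

Now the imine, `FC(F)(F)[N:6]=[CH2:9]`. The reacting bond is the N6-C9 double bond. C9 is a methylene end, two hydrogens and no other group. N6 bears the trifluoromethyl group, whose carbon is bonded straight to N6 and carries the three fluorines. That group is the only substituent other than hydrogen on any reacting atom in either partner.

What has to happen, read off the drawing: two bonds form. C8-N6 forms between the carbon end of the chain and the imine nitrogen. N5-C9 forms between the nitrogen end of the chain and the methylene carbon. N6-C9 drops to a single bond. C8-N1 goes from the triple bond drawn in the reactant to the double bond drawn in the product. No bond is drawn as breaking outright, and both formal charges are gone on the right-hand side.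

The product is `FC(F)(F)[N:6]1[CH:8]=[N:1][NH:5][CH2:9]1`, with a five-membered ring. Going round it: N6 to C8, C8 doubly bonded to N1, N1 to N5, N5 to C9, and C9 back to N6. C8 keeps its one hydrogen, N5 its one hydrogen and C9 its two. N6 keeps the trifluoromethyl group and now has three bonds to carbon: to C8, to C9 and to that group. Three nitrogens and two carbons make up the ring.

A bond's progress is the share made of its change in Wiberg bond order from end to end of the path; the energies, electronic, in the gas phase, at B3LYP-D3(BJ)/def2-SVP, count from the complex of the two partners. The barrier comes to 6.3 kcal/mol, the reaction energy to -54.2 kcal/mol. The saddle point in numbers: C8-N6 2.27 Å (bond order 0.22) and N5-C9 2.21 Å (bond order 0.30). The 39 steps of its class, computed alike, have a median of 21% for how far the two forming bonds have come at the saddle point, and eight of ten lie between 19% and 24%; here it is 25% on the mean: this step lies at the upper edge of that span, within a point of its end. Of these steps the half with a reaction energy of -52.4 kcal/mol or under has its saddle points at a median of 20%, the other half at 22%: 2 points apart, the more downhill half the less far along, but step by step the tie is weak (a correlation of +0.39 between reaction energy and progress; under +0.50): in this class the two halves do not part clearly; this step is of the more downhill half. Beside two other classes computed alike, from the most downhill on, each with its median reaction energy and the median of how far the bonds have come at its saddle points: this step's class, 39 steps: -52.4 kcal/mol, 21%; an uncatalysed four-centre hydrosilylation of carbon dioxide, 39 steps: -12.1 kcal/mol, 49%; a retro-Diels-Alder loss of an alkyne from a 7-oxanorbornadiene to a furan, 198 steps: +11.1 kcal/mol, 60%. A next step of this step's class has 3 points to allow for around the class's median: eight of ten or more of its steps keep within that.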